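Start with what sits where in the reaction as drawn, `C[CH:8](N)[C:4](C)(C)[C:2](=O)O>>C[C:8](N)=[C:4](C)C.O=[CH:2]O`. C8 carries an amino group, a methyl group and the hydrogen H8. Its neighbour C4 carries two methyl groups and the carboxyl carbon C2, and C2 holds the two oxygens of the acid. H8 has to travel from C8 to C2, two carbons that are not bonded to each other but share the neighbour C4. One molecule goes in, two come out, and nothing else is added. Read across the arrow and the bookkeeping is plain. C2-H8 forms, C8-H8 breaks and C4-C2 breaks, so H8 ends up on the carboxyl carbon, and that carbon leaves as formic acid. What stays behind is an enamine, with C8 and C4 joined by a double bond, the amino group still on C8 and both methyl groups still on C4. At the transition state C8, C4, C2 and H8 form a ring of four atoms.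

What should a chemist make of that from the drawing alone? The forecaster reasoned that a hydrogen shift through so tight a ring would be costly, and it concluded that nothing in the molecule would relieve that cost. The height of the barrier was guessed from that. The amino group was expected to help C8 give up H8 as a hydride. A positive charge on C8 should be eased by the nitrogen lone pair. The carbonyl carbon C2 should take the hydride up. The forecaster thought that the two methyl groups on C4 could not stabilise a carbanion. Breaking C4-C2 ahead of the hydrogen transfer would be unfavourable. The forecaster concluded that H8 should move toward C2 first, with C4-C2 breaking decisively only after the hydrogen had largely crossed. The forecaster judged the whole change to be endothermic, so it expected a late transition state that would resemble the products. It expected the path through its one saddle to show two stages, hydrogen transfer and then carbon-carbon scission.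

Now the calculation, taken from the reactant end of the path onward. For all that comes next, the level is B3LYP-D3(BJ)/def2-SVP in the gas phase and the energies are given in electronic energy, unless something else is named; a barrier is counted from the minimum at the reactant end of the path. By bond order is meant the Wiberg bond order in the IAO basis.

Which atoms are worth watching? H8 between its two carbons, and C4-C2, the bond that has to go. Their places low on the climb: at 3% of the stretch of the path in which the bonds change the electronic energy at B3LYP-D3(BJ)/def2-SVP in the gas phase is 32.6 kcal/mol above the minimum at the reactant end of the path, with C2-H8 at 1.81 Å (bond order 0.07), C8-H8 at 1.20 Å (0.82), C4-C2 at 1.54 Å (0.91).

Where is the top of the climb? The transition state lies at 31% of the stretch of the path in which the bonds change. The calculation gives a barrier in electronic energy above the minimum at the reactant end of the path at B3LYP-D3(BJ)/def2-SVP in the gas phase that comes to 67.2 kcal/mol. Beside it stands a barrier in electronic energy above the minimum at the reactant end of the path at ωB97M-V/def2-TZVP//B3LYP-D3(BJ)/def2-SVP in the gas phase that comes to 70.5 kcal/mol. On the height, the blind forecast of 68.0 kcal/mol for the barrier in electronic energy above the minimum at the reactant end of the path at B3LYP-D3(BJ)/def2-SVP in the gas phase was 0.8 kcal/mol too high, which counts as a hit. As for the place of the saddle, the blind forecast that the transition state would be late does not hold: judged by how far the bond changes have come, the transition state is central.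

Past the saddle the same three bonds are the ones to read again: at 51% of the stretch of the path in which the bonds change the electronic energy at B3LYP-D3(BJ)/def2-SVP in the gas phase is 58.8 kcal/mol above the minimum at the reactant end of the path, with C2-H8 at 1.14 Å (bond order 0.87), C8-H8 at 2.20 Å (0.00), C4-C2 at 1.74 Å (0.62). At 51% of that stretch the path is not yet at its end: the energy there lies 42.0 kcal/mol above the minimum at the product end of the path. The step as a whole carries a reaction energy of 16.8 kcal/mol in electronic energy between the minima at the two ends of the path at B3LYP-D3(BJ)/def2-SVP in the gas phase.

Do the bonds change together or one after the other? Each bond has its own mark on the stretch: C8-H8 reaches half of its change at 18% of the stretch of the path in which the bonds change, C2-H8 reaches half of its change at 22% of that stretch, and C4-C2 reaches half of its change at 64% of that stretch. For the pair of bonds at H8, along the path C8-H8 and C2-H8 change together. The blind forecast that C8-H8 would change before C4-C2 along the path holds: along the path C4-C2 lags behind C8-H8. That leaves the shape of the whole path: the forecast that the path would run in two stages does not hold: the path has a single stage.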